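Question: which bonds change in `[CH:1]#[N+:4][S-:6].CC[C:3](C=O)=[CH2:2]>>CC[C@@:3]1(C=O)[CH:1]=[N:4][S:6][CH2:2]1`, and what barrier does the calculation give for this step? The alkene `CC[C:3](C=O)=[CH2:2]` has an ethyl group and a formyl group on C3, and C2 is a methylene end. In `[CH:1]#[N+:4][S-:6]`, C1 bears one hydrogen and a triple bond to N4; N4 carries the positive formal charge and S6, bonded to N4, the negative one. The step drawn here, read from left to right, is a 1,3-dipolar cycloaddition of a nitrile sulfide to an alkene. The new bond C1-C3 joins the hydrogen-bearing carbon of the nitrile sulfide to the alkene carbon with the two substituents, and the new bond S6-C2 joins sulfur to the methylene end. C1-N4, drawn triple in the reactant, is drawn double in the product, and C3-C2 drops to a single bond. The product `CC[C@@:3]1(C=O)[CH:1]=[N:4][S:6][CH2:2]1` is a five-membered ring with no formal charges. C3 is a stereocentre, drawn as one configuration. The zero of every barrier is the separated molecules; every structure stays as optimised in the gas phase; a solvent model changes the energy alone; all barriers rest on electronic energies from B3LYP-D3(BJ)/def2-SVP. This step has a barrier of 2.0 kcal/mol in the gas phase and one of 3.5 kcal/mol in a conductor-like polarizable continuum model of toluene, a shift of +1.5 kcal/mol with the change of medium. Looking at all 570 counted steps of this class, the barrier shifts by a median of +1.4 kcal/mol, in eight of ten steps by +0.9 kcal/mol to +2.3 kcal/mol; this step belongs to those counted and lies within that span. If a further step of this class is in question, its barrier in the gas phase plus 1.4 kcal/mol stands for the one in the conductor-like model of toluene, in most cases within 0.9 kcal/mol, the span's greatest distance from the median; the margin is as wide as the shift scatters in the class and says nothing of a model's accuracy; with 0.9 kcal/mol of margin on 1.4 kcal/mol, eight cases of ten share the sign of the shift, while its size runs from +0.9 kcal/mol to +2.3 kcal/mol. On the present step 2.0 kcal/mol plus 1.4 kcal/mol comes out at 3.4 kcal/mol; the barrier computed in the conductor-like model of toluene is 3.5 kcal/mol, so that 0.1 kcal/mol lies between the two, inside the margin; the barrier in the gas phase, left as it is, lies 1.5 kcal/mol from the value computed in the conductor-like model of toluene.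

How often such an estimate holds was counted on some computed cases of the class; for further cases it may hold less often.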